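`CCC[C@H:4]([C:1](C)=[O:5])[SiH:7](C)C>>CCC/[CH:4]=[C:1](/C)[O:5][SiH:7](C)C`

`C[C:1](=[O:5])[C@H:4](c1cccnc1)[SiH:7](C)C>>C/[C:1]([O:5][SiH:7](C)C)=[CH:4]/c1cccnc1`

The pair shown is made of two reactions of a single class: from left to right as drawn, a 1,3-shift of a silyl group from carbon to oxygen each time.

A single group separates the two reactions: C4 carries a propyl group in the propyl member and a 3-pyridyl group in the 3-pyridyl member. Each left-hand side is a ketone, with its carbonyl carbon C1 and oxygen O5, and with a dimethylsilyl group, silicon atom Si7, on the neighbouring carbon C4. Each right-hand side is a silyl enol ether, in which that dimethylsilyl group stands on O5. In both reactions the right-hand side has the Si7-O5 bond, which is absent from the left-hand side, and the Si7-C4 bond is gone. C4-C1 rises to a double bond, and C1-O5 drops to a single bond. The varied group stands directly on C4 on both sides, an atom whose bonds change: on the left-hand side C4 is a stereocentre bearing hydrogen, Si7 and C1 besides the group, and on the right-hand side it is an alkene carbon bearing hydrogen and the group. Counting from the group, C4 is the atom of attachment, C1 is the next atom along the chain, and O5 lies beyond C1.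

Reaction energies are ranked with their signs, the more negative being the lower, and not ranked at 1.0 kcal/mol or less apart; what is compared throughout is the reaction energy at B3LYP-D3(BJ)/def2-SVP in the gas phase; either member's reaction energy is a difference between the reactant and the product, each at its lowest located minimum: right-hand side less left-hand side; the same structures, optimised at B3LYP-D3(BJ)/def2-SVP, are used for both kinds of energy, and the harmonic frequencies come from that level; in the zero-point-corrected energy each molecule's electronic energy is raised by the zero-point energy of its harmonic vibrations.

In electronic energy the propyl member shows a reaction energy of -8.8 kcal/mol, the 3-pyridyl member one of -10.6 kcal/mol: a difference of 1.8 kcal/mol, and the 3-pyridyl member lies lower.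

The propyl member has a reaction energy of -8.6 kcal/mol in the zero-point-corrected energy, the 3-pyridyl member one of -10.4 kcal/mol, so that the 3-pyridyl member lies 1.8 kcal/mol lower.

The 3-pyridyl member's reaction energy less the propyl member's equals the energy of an exchange on paper, in which the 3-pyridyl member's reaction runs forwards and the propyl member's backwards.

On going from electronic energy to the zero-point-corrected energy the reaction energy of the propyl member shifts by +0.2 kcal/mol, the one of the 3-pyridyl member by +0.2 kcal/mol; the difference is -1.8 kcal/mol both times: unchanged to the tenth.

For this class the count runs over 196 pairs, which draw on 185 reactions: one reaction energy shifts by 0.2 kcal/mol and a pair's difference by 0.2 kcal/mol (median sizes); in eight pairs out of ten the difference changes by 0.4 kcal/mol at most; of 145 pairs with a lower member in electronic energy, that member is still the lower in the zero-point-corrected energy in 143, the other one in none, and the call is too close in 2; that count includes this pair.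

In the case of one more pair from this class, take the difference as it stands in electronic energy and use that value in the zero-point-corrected energy: eight pairs out of ten stay within 0.4 kcal/mol; the lower member stays the lower in 143 of 145 pairs that can be ranked; here the difference is no steadier than a single reaction energy, whose median shift is 0.2 kcal/mol against 0.2 kcal/mol; the 0.4 kcal/mol reflects how the differences scatter, not how accurate the harmonic treatment is.

The rule holds exactly here: the difference is the same to the tenth at both settings; and the 3-pyridyl member keeps the lower reaction energy from electronic energy to the zero-point-corrected energy.

How often such an estimate holds was counted on some computed cases of the class; for further cases it may hold less often.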